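`C[C:1](C)=[O+:4][O-:7].[OH2:9]`

Student: What does this step do to its atoms, bond by bond?

Tutor: Two methyl groups sit on C1, the reacting carbon, and C1 also carries O4, which in turn carries the terminal O7. The step as drawn is `C[C:1](C)=[O+:4][O-:7].[OH2:9]>>C[C:1](C)([O:4][OH:7])[OH:9]`. The step drawn here, read from left to right, is an addition of the O-H bond of a single water or alcohol molecule across a carbonyl oxide, computed in the gas phase. On the left stand two molecules. One is the carbonyl oxide `C[C:1](C)=[O+:4][O-:7]`, where C1 is double-bonded to O4, O4 bears a formal positive charge and O7 a formal negative charge. The other is water, `[OH2:9]`, where O9 is bonded to H9. On the right stands one uncharged molecule, `C[C:1](C)([OH:9])[O:4][OH:7]`, where C1 carries the hydroxyl group of O9 as well as O4, and the chain from O4 ends in the hydroperoxide hydrogen (the former H9) on O7. C1-O9 is a new bond and O7-H9 is a new bond. O9-H9 is lost, with H9 passing from O9 to O7, and C1-O4 drops to a single bond.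

The geometries come from B3LYP-D3(BJ)/def2-SVP and stay the same at both levels; the comparison is of electronic energies in the gas phase; a reaction energy is the difference between the separate, relaxed molecules of the two sides. At B3LYP-D3(BJ)/def2-SVP this step's reaction energy is -44.1 kcal/mol; at B3LYP-D3(BJ)/def2-TZVP it is -35.1 kcal/mol; that is a shift of +9.0 kcal/mol. Within the class, over 95 counted steps, the median shift is +8.8 kcal/mol, with eight of ten between +6.6 kcal/mol and +10.3 kcal/mol; among those counted, this step lies inside that span. As to a further step of the class, the class's rule gives that step's reaction energy at B3LYP-D3(BJ)/def2-TZVP as the one at B3LYP-D3(BJ)/def2-SVP plus 8.8 kcal/mol, with a margin of 2.2 kcal/mol (how far that span reaches from its median); what the margin covers is the shift's spread among the counted steps, not the error of either level. Applied to this step, the rule turns -44.1 kcal/mol into -35.3 kcal/mol (plus 8.8 kcal/mol); at B3LYP-D3(BJ)/def2-TZVP the calculation gives -35.1 kcal/mol; the two values lie 0.2 kcal/mol apart, inside the margin.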